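The structures in view are `CC(C)[C@@H](C[OH:6])CC(=O)O.C1CCCN1c1cc[n+:9]([C:7](C(C)C)=O)cc1.CC([O-:8])=O>>[O:6]([C:7](C(C)C)=O)C[C@H](C(C)C)CC(=O)O.O=C([OH:8])C.C1CN(CC1)c1cc[n:9]cc1`. On sight, the forecaster judged the isobutyryl pyrrolidinopyridinium a very strong electrophile at C7. It reasoned that the pyrrolidino group would temper this somewhat by delocalising the positive charge. What happens here is an acyl transfer from an acyl pyridinium ion to an alcohol, with a carboxylate taking the proton. In the substrate O6 carries H6. In the isobutyryl pyrrolidinopyridinium C7 is bonded to the ring nitrogen N9, which bears the formal positive charge, and the acetate carries its negative charge on O8. Across the step, O6-C7 and H6-O8 form, while C7-N9 and O6-H6 break.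

The forecaster pictured the reactants as a tightly bound ion pair in the gas phase. The acetate was thought to lie near the cationic ring and the carbonyl group, in weak contact with the hydroxyl group. The forecaster reasoned that this electrostatic stabilisation would be large and that the attack would have to begin from that stabilised pair. The forecaster expected the isopropyl group on C7 to add some hindrance. Charge neutralisation should make the overall step strongly favourable. The forecaster judged these points together and arrived at one figure for the barrier.

For the transition state the forecaster pictured something like the forming tetrahedral adduct. The forecaster reasoned that an alkoxide was a much stronger base than acetate in the gas phase. It concluded that the proton could move only a short distance until O6 had begun to bond to C7, since that bonding would make the hydroxyl group far more acidic. O6-C7 should therefore be well formed but long compared with a finished tetrahedral centre. O6-H6 should be clearly stretched and unbroken, with the proton moving toward O8.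

The source of both energies and geometries is OrbMol v2, which is a neural network potential. The potential was fitted to ωB97M-V with def2-TZVPD. Electronic energies were corrected by a small network taught on similar steps at the potential's target DFT level. Barriers start from the reactant-side minimum, in gas-phase electronic energy; in that minimum the molecules form one complex. The overall step carries a reaction energy of -21.9 kcal/mol from one end of the path to the other, the products lying together as one complex. For the climb to the transition state, the computation returns a 7.3 kcal/mol barrier. The blind forecast of 12.0 kcal/mol for the barrier turned out 4.7 kcal/mol too high. The barrier is counted from a single arrangement and conformer of the partners, and a lower one is not ruled out.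

The geometry comes next, with the new carbon-oxygen bond. The product has O6-C7 at 1.36 Å at the end of the path, and the saddle point has O6-C7 of length 1.88 Å at the saddle point. The guess of 1.65 Å for O6-C7 came out 0.23 Å too short. GFN2-xTB supplied the Wiberg bond orders. The transition state has an O6-C7 bond order of 0.38 at the transition state.

Now the bond to the ring nitrogen. The reactant has C7-N9 at 1.47 Å at the reactant end of the path, and the saddle point has C7-N9 at 1.55 Å at the saddle point. The optimised structure also shows a C7-N9 bond order of 0.80.

On the acetate side, the product has H6-O8 at 0.98 Å at the product end of the path, and the saddle point has H6-O8 measuring 1.23 Å in the transition state. The two bonds to the moving proton appear at the saddle point with an H6-O8 bond order of 0.40 and an O6-H6 bond order of 0.44.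

Last comes the hydroxyl group. The reactant has an O6-H6 length of 1.00 Å at the start of the path, and the saddle point has O6-H6 at 1.18 Å in the transition state. The forecast of 1.20 Å for O6-H6 came out 0.02 Å too long. Zero-point energy is not part of the electronic energies, while a hydrogen moves in this step. At the end of this path the pyridine has left the carbon; a shallow tetrahedral adduct on the way is not ruled out at the reference level.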